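`CC(C)[C:2](C(C)C)=[CH:6][CH2:8][N:9]=[N+:4]=[N-:1]`

Two isopropyl groups sit on C2, one carbon of the alkene, and its partner C6 bears one hydrogen: `CC(C)[C:2](C(C)C)=[CH:6][CH2:8][N:9]=[N+:4]=[N-:1]>>CC(C)[C:2](C(C)C)([CH:6]=[CH2:8])[N:1]=[N+:4]=[N-:9]`. As drawn, from left to right, this step is a [3,3]-sigmatropic shift of an allylic azide (Winstein rearrangement). C6 is joined to the methylene carbon C8, and C8 holds the azide through N9. Along the nitrogen chain, N9 is bonded to the central N4, which carries a formal plus charge, and N4 is bonded to the terminal N1, which carries a formal minus charge. The reacting atoms run N1, N4, N9, C8, C6, C2, and the two ends of that chain are the atoms that become bonded. N1-C2 forms and N9-C8 breaks: the azide comes off C8 at one terminal nitrogen and is attached to C2 at the other. C8-C6 rises to a double bond and C6-C2 drops to a single bond. In the product `[CH2:8]=[CH:6][C:2]([N:1]=[N+:4]=[N-:9])(C(C)C)C(C)C`, C2 now bears N1 and a new vinyl group, built from C6 and C8 and ending in a methylene at C8, while N9 is the terminal nitrogen with the formal minus charge. Both barriers are electronic energies in the gas phase, counted from the reactant at its lowest located minimum, on geometries from B3LYP-D3(BJ)/def2-SVP. 23.3 kcal/mol at B3LYP-D3(BJ)/def2-SVP, 25.6 kcal/mol at ωB97M-V/def2-TZVP: this step's barrier moves by +2.3 kcal/mol between the two. In its class 141 steps are computed alike, median move +2.3 kcal/mol; eight of ten of those steps lie between +1.5 kcal/mol and +3.1 kcal/mol: this step lies inside that span. A next step of this class computed alike: its barrier at B3LYP-D3(BJ)/def2-SVP plus the class's median, give or take 0.8 kcal/mol, is what to expect at ωB97M-V/def2-TZVP: it held in eight of ten or more of these steps. Taken as it is, this step's barrier at B3LYP-D3(BJ)/def2-SVP misses the one at ωB97M-V/def2-TZVP by 2.3 kcal/mol; the class's median added gives a sum of 25.6 kcal/mol, 0.0 kcal/mol away: within the allowance. The 141 steps counted include this step.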